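`Clc1ccc([C:9]2=[CH:3][CH2:5]C[CH2:8]2)cc1>>Clc1ccc([C:9]2=[CH:8]C[CH:5]=[CH:3]2)cc1.[H][H]`

`FC(F)(F)[C:9]1=[CH:3][CH2:5]C[CH2:8]1>>FC(F)(F)[C:9]1=[CH:8]C[CH:5]=[CH:3]1.[H][H]`

As drawn, from left to right, either reaction is a loss of dihydrogen from a five-membered ring (a 1,4-elimination across the ring).

The same ring reacts in the 4-chlorophenyl member and the trifluoromethyl member: a cyclopentene with one substituent on C9. Its double bond joins C9 to C3. C3 is bonded to C5, C9 is bonded to C8, and an unlabelled methylene group joins C5 to C8. That methylene group keeps both of its hydrogens in the drawing. H5 sits on C5 and H8 on C8, and each of these two carbons bears one further hydrogen. The H5-H8 bond forms, and the H5-C5 and C8-H8 bonds break. As drawn, C5-C3 rises to a double bond, C9-C8 rises to a double bond, and C3-C9 drops to a single bond. The one group that is changed stands on C9: a 4-chlorophenyl ring in the 4-chlorophenyl member, a trifluoromethyl group in the trifluoromethyl member. C9 gives up no hydrogen. It lies next to C8, which loses a bond to hydrogen, and C3 stands between it and C5, which loses the other. C9 is also an end of both C3-C9 and C9-C8. Each member gives dihydrogen and a cyclopentadiene that still bears its group on C9.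

The two barriers have one kind of zero: the reactant at its lowest located minimum; one set of geometries, from B3LYP-D3(BJ)/def2-SVP, serves both levels; every barrier below is an electronic energy in the gas phase; a gap is called only where it is larger than 1.0 kcal/mol.

At B3LYP-D3(BJ)/def2-SVP the barrier is 61.2 kcal/mol for the 4-chlorophenyl member and 62.2 kcal/mol for the trifluoromethyl member; with 1.0 kcal/mol between the two, the barriers are too close to call.

At B3LYP-D3(BJ)/def2-TZVP the calculation gives 61.3 kcal/mol for the 4-chlorophenyl member and 62.5 kcal/mol for the trifluoromethyl member: the 4-chlorophenyl member has the lower one, by 1.2 kcal/mol.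

Between B3LYP-D3(BJ)/def2-SVP and B3LYP-D3(BJ)/def2-TZVP the two barriers move by +0.1 kcal/mol (the 4-chlorophenyl member) and +0.3 kcal/mol (the trifluoromethyl member); taken as the trifluoromethyl member's barrier less the 4-chlorophenyl member's, the gap is +1.0 kcal/mol at B3LYP-D3(BJ)/def2-SVP and +1.2 kcal/mol at B3LYP-D3(BJ)/def2-TZVP, a move of 0.2 kcal/mol.

Across 213 counted pairs of 178 reactions in this class, a gap moves by 0.1 kcal/mol in the median where a barrier moves by 0.9 kcal/mol (sizes alone), and by 0.2 kcal/mol or less in eight pairs of ten; 60 of the pairs have a gap that is called at B3LYP-D3(BJ)/def2-SVP: at B3LYP-D3(BJ)/def2-TZVP the order is kept in 56 of these, turned round in none and too close to call in 4; this pair is among those counted.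

When a further pair of the class is taken up, the estimate of the gap at B3LYP-D3(BJ)/def2-TZVP is the gap at B3LYP-D3(BJ)/def2-SVP, to within 0.2 kcal/mol in eight cases of ten; the barriers themselves move at least twice as far: 0.9 kcal/mol in the median against 0.1 kcal/mol; what is counted is how the change of level carries through a pair, not the error of either level.

Here the gap moves by 0.2 kcal/mol and so lies within the 0.2 kcal/mol that eight of ten keep; at B3LYP-D3(BJ)/def2-SVP the two are too close to call; at B3LYP-D3(BJ)/def2-TZVP the 4-chlorophenyl member has the lower barrier.

How often such an estimate holds was counted on some computed cases of the class; for further cases it may hold less often.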